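I start with what is drawn. The diene is `FC(F)(F)[C:6]([CH:9]=[CH2:7])=[CH2:4]`. C6 carries the trifluoromethyl group, and C4 and C7 are the two methylene ends. The alkene is `CO/[CH:2]=[CH:3]/C#N`. C2 bears the methoxy group and C3 the cyano group, trans to each other. C7-C3 forms and C4-C2 forms. C7-C9, C6-C4 and C3-C2 each drop to a single bond, and C9-C6 rises to a double bond. The product `CO[C@@H:2]1[CH2:4][C:6](C(F)(F)F)=[CH:9][CH2:7][C@H:3]1C#N` is a cyclohexene. The reacting atoms make a ring of six at the transition state, and the shape is endo.

Now, how high is the climb? The forecaster reasoned that the two partners are electronically mismatched. It thought the trifluoromethyl group would weaken the diene as a donor. The forecaster argued that the methoxy group should partly cancel what the cyano group does for the alkene, and that it should also stabilise the alkene as a reactant. The barrier was therefore expected to lie above that of a plain diene with a simple cyano alkene. The forecaster judged that the penalty would stay limited. For the reaction energy, the forecaster expected the trade of two pi bonds for two sigma bonds to release a lot of energy. It reasoned that lost conjugation in the alkene and two neighbouring ring substituents would trim that release.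

I need a convention before any energy: unless something else is named, an energy here is an electronic energy at ωB97M-V/def2-TZVP on geometries from B3LYP-D3(BJ)/def2-SVP in the gas phase, and a barrier is counted from the separated molecules. For the climb to the saddle point I get a 23.9 kcal/mol barrier in electronic energy above the separated molecules at ωB97M-V/def2-TZVP//B3LYP-D3(BJ)/def2-SVP in the gas phase. On the height, the blind forecast of 26.0 kcal/mol for the barrier in electronic energy above the separated molecules at ωB97M-V/def2-TZVP//B3LYP-D3(BJ)/def2-SVP in the gas phase came out 2.1 kcal/mol too high. Across the whole step the calculation finds a reaction energy of -44.3 kcal/mol in electronic energy between the separate, relaxed molecules of the two sides at ωB97M-V/def2-TZVP//B3LYP-D3(BJ)/def2-SVP in the gas phase. The blind forecast of -37.0 kcal/mol for the reaction energy in electronic energy between the separate, relaxed molecules of the two sides at ωB97M-V/def2-TZVP//B3LYP-D3(BJ)/def2-SVP in the gas phase came out 7.3 kcal/mol too high.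

That was one number for one saddle point. I keep the geometries and change the level: on the geometries optimised at B3LYP-D3(BJ)/def2-SVP, the saddle point's and those of the minima on both sides, the barrier in electronic energy above the separated molecules in the gas phase comes to 17.6 kcal/mol at B3LYP-D3(BJ)/def2-SVP, 27.2 kcal/mol at B3LYP/6-31G(d), 17.5 kcal/mol at B3LYP-D3(BJ)/6-31G(d), 23.4 kcal/mol at ωB97X-D/6-311+G(d,p) and 23.9 kcal/mol at ωB97M-V/def2-TZVP. I take each shift against the geometry's own level. To begin, going from B3LYP-D3(BJ)/def2-SVP to B3LYP/6-31G(d)//B3LYP-D3(BJ)/def2-SVP, in electronic energy in the gas phase, raises the barrier, counted from the separated molecules, by 9.5 kcal/mol. Next, going from B3LYP-D3(BJ)/def2-SVP to B3LYP-D3(BJ)/6-31G(d)//B3LYP-D3(BJ)/def2-SVP, in electronic energy in the gas phase, moves the barrier, counted from the separated molecules, by 0.2 kcal/mol, which counts as about the same. Then, going from B3LYP-D3(BJ)/def2-SVP to ωB97X-D/6-311+G(d,p)//B3LYP-D3(BJ)/def2-SVP, in electronic energy in the gas phase, raises the barrier, counted from the separated molecules, by 5.7 kcal/mol.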